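How high is the barrier for this nitrone and this bromoalkyne, and how much does the number depend on what surrounds them?

Take the reaction as drawn, `COC(=O)C[N+:1](=[CH2:3])[O-:7].C[C:2]#[C:4]Br>>COC(=O)C[N:1]1[CH2:3][C:4](Br)=[C:2](C)[O:7]1`, and begin with the groups on the reacting atoms. In the nitrone `[CH2:3]=[N+:1]([O-:7])CC(=O)OC`, N1 carries the formal positive charge and O7 the formal negative charge. C3 is a methylene end, double-bonded to N1 and bearing two hydrogens. N1 also bears a methylene group that leads to a methyl ester, so the ester group stands one carbon away from N1. The nitrone brings three neighbouring atoms to the reaction: C3, N1 and O7.

The alkyne `C[C:2]#[C:4]Br` brings two, and its ends differ: C2 bears a methyl group, C4 bears bromine, and the triple bond joins them. Which end of the alkyne meets which end of the nitrone? The product `COC(=O)C[N:1]1[CH2:3][C:4](Br)=[C:2](C)[O:7]1` settles that: C3 is joined to C4, the carbon with bromine, and O7 is joined to C2, the carbon with the methyl group. Walk around the product's ring: N1, C3, C4, C2, O7 and back to N1, five atoms, with N1 and O7 bonded to each other. The bromine stands on the ring carbon next to the methylene C3, and the methyl group stands on the ring carbon next to O7.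

Two bonds form in the same step, C3-C4 and O7-C2. The double bond that N1 had to C3 is gone from the product, and the carbons that bear bromine and methyl are left double-bonded to each other inside the ring. N1 and O7 carry no formal charge in the product, and N1 keeps the methylene group with its ester. At the saddle point the reacting atoms form a ring of five atoms.

Each number in a solvent rests on single points at the gas-phase geometries, in electronic energy at B3LYP-D3(BJ)/def2-SVP, and is set against the gas phase; the barrier is counted from the complex of the two partners; up to 0.5 kcal/mol counts as about the same. The calculation gives this step a barrier of 12.6 kcal/mol in the gas phase. Acetonitrile raises the barrier by 1.1 kcal/mol in the conductor-like model and raises it by 0.5 kcal/mol in SMD: the second counts as about the same as in the gas phase. Toluene raises the barrier by 0.6 kcal/mol in the conductor-like model and raises it by 0.1 kcal/mol in SMD: the second counts as about the same as in the gas phase. Acetonitrile and toluene leave the barrier about where the other does, 0.5 kcal/mol apart, both in the conductor-like model. By charge is meant the IAO charge. The labelled atoms are N1, C3 and O7 of the nitrone and C2 and C4 of the alkyne: C3-C4 and O7-C2 form, C3-N1 drops to a single bond, C4-C2 drops to a double bond, and N1-O7 is drawn single on both sides. Signs aside, the labelled atoms bear 0.20 e less charge at the transition state than at the reactant end of the path. Take 100 steps computed alike whose labelled atoms bear over 0.10 e less charge, signs aside, at the transition state: acetonitrile in the conductor-like model lowers the barrier in 31 of them, leaves it about the same in 36 and raises it in 33; this step is among the 33 with the higher barrier; in SMD acetonitrile leaves this step's barrier about the same.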